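Read the drawing for what sits at the reacting atoms: `O=c1o[cH:5][cH:3][cH:2][cH:8]1.c1cc([CH:7]=[CH2:1])ccn1>>O=C1O[C@H:5]2[CH:3]=[CH:2][C@@H:8]1[C@H:7](c1ccncc1)[CH2:1]2`. The step drawn here, read from left to right, is a Diels-Alder reaction of a 2-pyrone with an alkene. Start on the left with the pyrone, a six-membered ring of five carbons and one oxygen, with a carbonyl group on the carbon next to that ring oxygen. Which atoms react? The two ends of the four-carbon stretch C5, C3, C2, C8. C5 is bonded directly to the ring oxygen, C8 is bonded directly to the carbonyl carbon, and each carries one hydrogen. Written with alternating bonds, that stretch has its double bonds at C3-C5 and C8-C2, with C2-C3 single between them. And the partner? It is a pyridine ring with a vinyl group on the carbon opposite the ring nitrogen. C7 is the vinyl carbon attached to that ring and carries one hydrogen, while C1 is the methylene end. What changes between these atoms? Two bonds form, C8-C7 and C5-C1. C7-C1 drops to a single bond. C3-C5 and C8-C2 each drop to a single bond, and C2-C3 rises to a double bond. What is new in the product? A six-membered all-carbon ring runs through C5, C3, C2, C8, C7 and C1. C5 and C8 are now bridgeheads of a bicyclic skeleton, joined by three two-atom bridges, and each keeps one hydrogen. The two barriers are taken from the separated molecules; one level serves throughout, B3LYP-D3(BJ)/def2-SVP, for geometries and harmonic frequencies too; free energies are for ideal gases at 1 atm each, 298.15 K; in this class two molecules meet at the saddle point. The Gibbs free energy of activation is the electronic barrier plus the changes in zero-point energy and thermal enthalpy, plus the entropy term, which is minus the temperature times the change in entropy. A correction of +15.1 kcal/mol leads from this step's barrier of 13.6 kcal/mol in electronic energy to 28.7 kcal/mol in free energy. Two molecules become one unit at the saddle point, so free motion turns into vibration: the entropy term alone comes to +14.3 kcal/mol. Among 180 steps of this class the correction runs from +14.8 kcal/mol to +16.3 kcal/mol in four cases of five, with +15.5 kcal/mol as its median; the step told here lies inside that range. The rule to carry over: electronic barrier plus 15.5 kcal/mol gives the barrier in free energy, within 0.8 kcal/mol for at least four in five counted steps. On this step the rule predicts 29.1 kcal/mol, the calculation finds 28.7 kcal/mol, 0.4 kcal/mol away, inside the margin.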